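Notes to self: one saddle point, several barriers. Start with the drawing. In `C=C[C:6]#[N+:2][O-:3]`, C6 carries a vinyl group and is triply bonded to N2, which has the formal positive charge; N2 in turn carries O3, which has the formal negative charge. In `[CH2:8]=[N:1]C(F)(F)F`, N1 carries a trifluoromethyl group and is double-bonded to C8, a methylene end. The whole step as drawn: `C=C[C:6]#[N+:2][O-:3].FC(F)(F)[N:1]=[CH2:8]>>C=C[C:6]1=[N:2][O:3][CH2:8][N:1]1C(F)(F)F`. As drawn, from left to right, this step is a 1,3-dipolar cycloaddition of a nitrile oxide to an imine. C6-N1 and O3-C8 are the two new bonds, C6-N2 drops to a double bond, and N1-C8 drops to a single bond. The product ring has five atoms: C6, N2, O3, C8 and N1.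

What is open? How high is the saddle point above the two starting molecules? How does that height move from one kind of energy to the next? And where does the step end up?

The convention comes before any number. Unless something else is named, an energy here is an electronic energy at ωB97M-V/def2-TZVP on geometries from B3LYP-D3(BJ)/def2-SVP in the gas phase and a barrier is counted from the separated molecules. Bare electronic energy is the starting point, and for this step the calculation has an 8.6 kcal/mol barrier in electronic energy above the separated molecules at ωB97M-V/def2-TZVP//B3LYP-D3(BJ)/def2-SVP in the gas phase. Zero-point energy is the next kind along, and with it the step shows a 9.5 kcal/mol barrier in electronic energy with zero-point energy above the separated molecules at ωB97M-V/def2-TZVP//B3LYP-D3(BJ)/def2-SVP in the gas phase.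

The enthalpy of activation is the enthalpy of the saddle point minus the enthalpy of the separated reactants. Here the step has an 8.9 kcal/mol barrier in enthalpy above the separated molecules at ωB97M-V/def2-TZVP//B3LYP-D3(BJ)/def2-SVP in the gas phase. The barrier, counted from the separated molecules, moves by 0.3 kcal/mol when enthalpy takes the place of electronic energy at B3LYP-D3(BJ)/def2-SVP in the gas phase: the two values count as about the same.

Free energy is next, and the computed value is a 21.9 kcal/mol barrier in free energy (harmonic, 1 atm) above the separated molecules at ωB97M-V/def2-TZVP//B3LYP-D3(BJ)/def2-SVP in the gas phase. A different treatment of the low modes brings a 22.6 kcal/mol barrier in free energy (low modes after Grimme, 1 atm) above the separated molecules at ωB97M-V/def2-TZVP//B3LYP-D3(BJ)/def2-SVP in the gas phase.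

The standard state is the last choice to go through. With the harmonic treatment, the step shows a 20.0 kcal/mol barrier in free energy (harmonic, 1 M) above the separated molecules at ωB97M-V/def2-TZVP//B3LYP-D3(BJ)/def2-SVP in the gas phase. With the low modes handled the other way, the same saddle point has a 20.7 kcal/mol barrier in free energy (low modes after Grimme, 1 M) above the separated molecules at ωB97M-V/def2-TZVP//B3LYP-D3(BJ)/def2-SVP in the gas phase.

Now the end of the path. The step has a -30.2 kcal/mol reaction energy in electronic energy between the minima at the two ends of the path at B3LYP-D3(BJ)/def2-SVP in the gas phase. The step also has a -37.5 kcal/mol reaction energy in electronic energy between the minima at the two ends of the path at ωB97M-V/def2-TZVP//B3LYP-D3(BJ)/def2-SVP in the gas phase.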